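`CC(C)[S@:9](=[O:6])[S:8][CH2:7]c1ccc(F)cc1`

Start with what hangs on the reacting atoms. S9 carries an isopropyl group and the oxygen O6, and it is bonded to S8. S8 is bonded to C7, a benzylic carbon that bears a para-fluorophenyl ring and the hydrogen H7. The step as drawn is `CC(C)[S@:9](=[O:6])[S:8][CH2:7]c1ccc(F)cc1>>CC(C)[S:9][OH:6].Fc1ccc([CH:7]=[S:8])cc1`. As drawn, from left to right, this step is a syn elimination of a thiosulfinate over five centres, giving a thiocarbonyl compound and a sulfenic acid.

Reading the two sides, O6 picks up H7, so the H7-O6 bond forms, while H7-C7 breaks and S8-S9 breaks. In the same step, C7-S8 rises to a double bond and S9-O6 drops to a single bond. H7, O6, S9, S8 and C7 make up a ring of five atoms at the transition state.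

The forecaster reasoned that the sulfur-sulfur bond was weak and polarized. It reasoned that breaking this bond would cost less than breaking a carbon-sulfur bond. The aryl ring should share out any charge or radical character that develops at C7. Passing H7 to the sulfinyl oxygen should be a well-matched acid-base event. The forecaster judged the ring of five accessible.

Conjugation with the aryl ring should help the new carbon-sulfur double bond. The forecaster reasoned that this bond would still be a poor replacement for a carbon-hydrogen bond, so the fragmentation should cost energy on balance.

The level is ωB97M-V/def2-TZVP//B3LYP-D3(BJ)/def2-SVP in the gas phase, the energies are given in electronic energy and a barrier is counted from the reactant at its lowest located minimum, unless something else is named. The climb to the saddle point comes out as a 27.0 kcal/mol barrier in electronic energy above the reactant at its lowest located minimum at ωB97M-V/def2-TZVP//B3LYP-D3(BJ)/def2-SVP in the gas phase. The blind forecast of 27.0 kcal/mol for the barrier in electronic energy above the reactant at its lowest located minimum at ωB97M-V/def2-TZVP//B3LYP-D3(BJ)/def2-SVP in the gas phase came out exactly right, which counts as a hit.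

That count starts from the reactant at its lowest located minimum. The minimum at the reactant end of the path is a starting point of its own, and from there the calculation has a 24.9 kcal/mol barrier in electronic energy above the minimum at the reactant end of the path at ωB97M-V/def2-TZVP//B3LYP-D3(BJ)/def2-SVP in the gas phase.

The next thing to vary is the method, on unchanged geometries. On the geometries optimised at B3LYP-D3(BJ)/def2-SVP, the saddle point's and those of the minima on both sides, the barrier in electronic energy above the reactant at its lowest located minimum in the gas phase comes to 15.6 kcal/mol at B3LYP-D3(BJ)/def2-SVP, 24.5 kcal/mol at M06-2X/def2-TZVP, 22.9 kcal/mol at PBE0-D3(BJ)/def2-TZVP, 27.1 kcal/mol at ωB97X-D/def2-TZVP and 27.0 kcal/mol at ωB97M-V/def2-TZVP. Each shift below starts from the geometry's own method. For the first alternative, in electronic energy in the gas phase, the change from B3LYP-D3(BJ)/def2-SVP to M06-2X/def2-TZVP//B3LYP-D3(BJ)/def2-SVP raises the barrier, counted from the reactant at its lowest located minimum, by 8.9 kcal/mol. For the next, in electronic energy in the gas phase, the change from B3LYP-D3(BJ)/def2-SVP to PBE0-D3(BJ)/def2-TZVP//B3LYP-D3(BJ)/def2-SVP raises the barrier, counted from the reactant at its lowest located minimum, by 7.3 kcal/mol. And for the third, in electronic energy in the gas phase, the change from B3LYP-D3(BJ)/def2-SVP to ωB97X-D/def2-TZVP//B3LYP-D3(BJ)/def2-SVP raises the barrier, counted from the reactant at its lowest located minimum, by 11.5 kcal/mol.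

Last comes the solvent, tried with two continuum models in each of two solvents. With one solvent, going from the gas phase to a conductor-like polarizable continuum model of acetonitrile at B3LYP-D3(BJ)/def2-SVP, in electronic energy, moves the barrier, counted from the reactant at its lowest located minimum, by 0.2 kcal/mol: the two values count as about the same, and going from the gas phase to the SMD (solvation model based on density) continuum model of acetonitrile at B3LYP-D3(BJ)/def2-SVP, in electronic energy, moves the barrier, counted from the reactant at its lowest located minimum, by 0.4 kcal/mol: the two values count as about the same. With the other, going from the gas phase to a conductor-like polarizable continuum model of toluene at B3LYP-D3(BJ)/def2-SVP, in electronic energy, moves the barrier, counted from the reactant at its lowest located minimum, by 0.2 kcal/mol: the two values count as about the same, and going from the gas phase to the SMD (solvation model based on density) continuum model of toluene at B3LYP-D3(BJ)/def2-SVP, in electronic energy, moves the barrier, counted from the reactant at its lowest located minimum, by 0.4 kcal/mol: the two values count as about the same.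

Where does the step lead? The step has a 4.5 kcal/mol reaction energy in electronic energy between the minima at the two ends of the path at B3LYP-D3(BJ)/def2-SVP in the gas phase. It also has a 14.3 kcal/mol reaction energy in electronic energy between the minima at the two ends of the path at ωB97M-V/def2-TZVP//B3LYP-D3(BJ)/def2-SVP in the gas phase. The products come with a 19.6 kcal/mol reaction energy in electronic energy between the separate, relaxed molecules of the two sides at ωB97M-V/def2-TZVP//B3LYP-D3(BJ)/def2-SVP in the gas phase. The blind forecast of 12.0 kcal/mol for the reaction energy in electronic energy between the separate, relaxed molecules of the two sides at ωB97M-V/def2-TZVP//B3LYP-D3(BJ)/def2-SVP in the gas phase came out 7.6 kcal/mol too low.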